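The forecaster thought at once of a four-electron ring closure. Let us put the structures on the board and go through it slowly. The open chain is `C/[N:2]=[C:1](C)/[C:7](N)=[CH:4]\C`, and the ring we want to reach is `C[N:2]1[C:1](C)=[C:7](N)[CH:4]1C`. Reading along the chain, N2 is doubly bonded to C1, C1 is singly bonded to C7, and C7 is doubly bonded to C4. N2, C1 and C4 each carry a methyl group, and C7 carries the amino group. In the ring, N2 and C4 are joined, so the reacting atoms make a ring of four.

The bookkeeping is brief. C4-N2 forms. C7-C4 drops to a single bond, C7-C1 rises to a double bond, and C1-N2 drops to a single bond. Nothing breaks.

Now the reasoning from the structures alone. The forecaster reasoned that the cost of the step would lie in building the small ring and in giving up the conjugation of the open chain. It mistook the open chain for a push-pull system stabilized by the amino group on C7, which in fact donates toward C4 and not into the imine, and so it thought that twisting the two ends toward each other should cost extra. The forecaster held that the methyl groups would work against closure too. On the barrier, it expected a value of the kind that goes with thermal closure of a diene to a cyclobutene, and it expected the donor to push that value up somewhat. The forecaster judged that the closure would run uphill in energy. It inferred that the transition state should therefore look like the ring, with the new bond already advanced yet still longer than the final single bond. Its call on the position was late.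

We turn to the calculation, geometry before energy. For the path as a whole, the path has a single stage. The saddle point shows C4-N2 measuring 2.07 Å at the transition state, and the finished ring has C4-N2 measuring 1.51 Å at the product end of the path. A word on terms: by bond order is meant the Wiberg bond order in the IAO basis, by charge the IAO charge, at B3LYP-D3(BJ)/def2-SVP. The calculation gives C4-N2 with a bond order of 0.55 at the transition state, and around the rest of the ring we find C7-C4 with a bond order of 1.24, C7-C1 with a bond order of 1.43 and C1-N2 with a bond order of 1.36. As a share of the way, C4-N2 stands at 55% of its change in bond order.

How high is the climb? A convention for the energies comes with the question: what follows is electronic energy at M06-2X/def2-TZVP on geometries from B3LYP-D3(BJ)/def2-SVP in the gas phase wherever nothing else is named, with each barrier counted from the minimum at the reactant end of the path. The calculation gives a barrier of 48.6 kcal/mol in electronic energy above the minimum at the reactant end of the path at M06-2X/def2-TZVP//B3LYP-D3(BJ)/def2-SVP in the gas phase. For the change from chain to ring it gives a reaction energy of 15.1 kcal/mol in electronic energy between the minima at the two ends of the path at M06-2X/def2-TZVP//B3LYP-D3(BJ)/def2-SVP in the gas phase.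

That leaves the guesses, one at a time. On the length of the new bond, the blind forecast of 2.05 Å for C4-N2 at the transition state came out 0.02 Å too short, which counts as a hit. On the height, the blind forecast of 42.0 kcal/mol for the barrier in electronic energy above the minimum at the reactant end of the path at M06-2X/def2-TZVP//B3LYP-D3(BJ)/def2-SVP in the gas phase came out 6.6 kcal/mol too low. On where the saddle point lies along the path, the blind forecast that the transition state would be late does not hold: this is a central transition state.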